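`COC(=O)c1cc[c:8]([O:9][C:2](SC)=[S:1])cc1`

A: Start at the ring carbon C8. It carries O9, and O9 is bonded to C2, which also holds S1 through a double bond and bears a methylthio group. The methyl ester group stands para to C8 on the same ring.

B: And what does the other side of the arrow look like?

A: The step as drawn is `COC(=O)c1cc[c:8]([O:9][C:2](SC)=[S:1])cc1>>COC(=O)c1cc[c:8]([S:1][C:2](SC)=[O:9])cc1`.

B: I read that as follows: C8-S1 forms and C8-O9 breaks. What happens at C2?

A: O9-C2 rises to a double bond, and C2-S1 drops to a single bond. The methylthio group stays on C2, and the ester group stays on the ring. As drawn, from left to right, this step is a 1,3 shift of an aryl group from oxygen to sulfur in O-aryl thiono compounds.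

B: Where do the structures come from?

A: The saddle point and the minima on both sides were optimised at B3LYP-D3(BJ)/def2-SVP. Each other level here is a single point on those structures.

B: Then two questions are open. How high is the barrier at the level of the geometry, and what number does each other level give?

A: Unless something else is named, an energy here is an electronic energy at B3LYP-D3(BJ)/def2-SVP in the gas phase and a barrier is counted from the reactant at its lowest located minimum. For this aryl migration from O9 to S1, the calculation gives a barrier of 38.7 kcal/mol at B3LYP-D3(BJ)/def2-SVP in the gas phase, in electronic energy, above the reactant at its lowest located minimum. On the product side it has a -13.1 kcal/mol reaction energy at B3LYP-D3(BJ)/def2-SVP in the gas phase, in electronic energy, between the reactant and the product, each at its lowest located minimum.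

B: And the next level?

A: Here the step has a barrier of 38.9 kcal/mol at B3LYP/def2-SVP//B3LYP-D3(BJ)/def2-SVP in the gas phase, in electronic energy, above the reactant at its lowest located minimum. The product comes with a -13.0 kcal/mol reaction energy at B3LYP/def2-SVP//B3LYP-D3(BJ)/def2-SVP in the gas phase, in electronic energy, between the reactant and the product, each at its lowest located minimum. From B3LYP-D3(BJ)/def2-SVP to B3LYP/def2-SVP//B3LYP-D3(BJ)/def2-SVP the barrier, counted from the reactant at its lowest located minimum, moves by 0.2 kcal/mol: the two values count as about the same; both barriers are in electronic energy in the gas phase.

B: And a second functional on the same basis set?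

A: The saddle point lies at a barrier of 39.3 kcal/mol at PBE0-D3(BJ)/def2-SVP//B3LYP-D3(BJ)/def2-SVP in the gas phase, in electronic energy, above the reactant at its lowest located minimum. For the product the single points yield a -13.2 kcal/mol reaction energy at PBE0-D3(BJ)/def2-SVP//B3LYP-D3(BJ)/def2-SVP in the gas phase, in electronic energy, between the reactant and the product, each at its lowest located minimum. From B3LYP-D3(BJ)/def2-SVP to PBE0-D3(BJ)/def2-SVP//B3LYP-D3(BJ)/def2-SVP the barrier, counted from the reactant at its lowest located minimum, moves by 0.6 kcal/mol: the two values count as about the same; both barriers are in electronic energy in the gas phase.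

B: And the change of basis set?

A: This step then has a barrier of 36.9 kcal/mol at PBE0-D3(BJ)/def2-TZVP//B3LYP-D3(BJ)/def2-SVP in the gas phase, in electronic energy, above the reactant at its lowest located minimum. Its product stands at a -15.4 kcal/mol reaction energy at PBE0-D3(BJ)/def2-TZVP//B3LYP-D3(BJ)/def2-SVP in the gas phase, in electronic energy, between the reactant and the product, each at its lowest located minimum. From B3LYP-D3(BJ)/def2-SVP to PBE0-D3(BJ)/def2-TZVP//B3LYP-D3(BJ)/def2-SVP the barrier, counted from the reactant at its lowest located minimum, falls by 1.8 kcal/mol; both barriers are in electronic energy in the gas phase.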